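Which groups sit on or next to the reacting atoms of `CCC(=O)[N-:2][N+:3](C)=[CH2:6].C[C:1]#[C:4]C=O>>CCC(=O)[N:2]1[N:3](C)[CH2:6][C:4](C=O)=[C:1]1C`?

The step drawn here, read from left to right, is a 1,3-dipolar cycloaddition of an azomethine imine to an alkyne.

In `[CH2:6]=[N+:3](C)[N-:2]C(=O)CC`, N2 bears the negative formal charge and a propanoyl group. N3 bears the positive formal charge and a methyl group, and it is doubly bonded to C6, a methylene end. In `C[C:1]#[C:4]C=O`, C1 and C4 are the two carbons of the triple bond: C1 bears a methyl group and C4 a formyl group.

Which bonds change, and between which atoms? Two bonds form: C6-C4 joins the methylene end to the alkyne carbon that bears the formyl group, and N2-C1 joins the acylated nitrogen to the alkyne carbon that bears the methyl group. C6-N3 drops to a single bond. The C4-C1 triple bond drops to a double bond.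

What is new in `CCC(=O)[N:2]1[C:1](C)=[C:4](C=O)[CH2:6][N:3]1C`? Its five-membered ring is closed by the two new bonds and holds C4-C1 as its double bond. N2 and N3 stand in that ring as neutral atoms.

Counted from the separated molecules: electronic energies, gas phase, geometries from B3LYP-D3(BJ)/def2-SVP throughout. 3.8 kcal/mol at B3LYP-D3(BJ)/def2-SVP, 9.8 kcal/mol at ωB97M-V/def2-TZVP: this step's barrier moves by +6.0 kcal/mol between the two. In its class the 392 steps computed alike have a median move of +5.2 kcal/mol; eight of ten moves range from +4.0 kcal/mol to +6.7 kcal/mol: this step lies inside that span. Take what B3LYP-D3(BJ)/def2-SVP gives for the barrier of a next step computed alike, add the class's median, and the result estimates the ωB97M-V/def2-TZVP barrier within an allowance of 1.5 kcal/mol: for eight of ten or more of the counted steps the allowance was enough. With nothing added this step's barriers at B3LYP-D3(BJ)/def2-SVP and at ωB97M-V/def2-TZVP lie 6.0 kcal/mol apart; counting the median in, the sum is 9.0 kcal/mol, the distance 0.8 kcal/mol: within the allowance. This step is not among the 392 steps counted.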